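In `c1cncc(-c2cc[n:7][c:4]([N:6]=[N+:8]=[N-:1])c2)c1`, the atoms that react sit side by side on one pyridine ring: the ring nitrogen N7 and its neighbour C4. C4 carries an azido group, a chain of three nitrogens attached through N6 and running on to the central N8 and the terminal N1. As drawn, N8 bears a formal positive charge and N1 a formal negative charge. N7 carries no substituent. The other ring neighbour of C4 is a CH, and the next ring atom along is the carbon that bears the one further substituent, a second pyridine ring, joined through a carbon-carbon bond. Going the other way round the ring, two CH groups separate that carbon from N7. In the second pyridine ring, the linking carbon stands one CH away from the ring nitrogen. No atom of this second ring is labelled.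

One molecule goes in and one comes out: the end of the azido chain bonds to the ring nitrogen of its own pyridine ring. N7-N1 forms, the one new bond of the step, and no bond is lost. C4-N6 gains double-bond character, and N6-N8 loses double-bond character. N8-N1, drawn as a double bond in the azido group, ends up inside the new ring. The product `c1cncc(-c2cc[n:7]3[n:1][n:8][n:6][c:4]3c2)c1` is a fused bicycle without formal charges: a five-membered ring of four nitrogens and one carbon is fused to a six-membered ring. N7 and C4 belong to both rings. N1, N8 and N6 carry no substituent. The second pyridine ring stays on its carbon of the six-membered ring, with the carbon-carbon link as it was.

57 reactions that we have computed ourselves make up a card of this reaction's class: each, as drawn, an azide-tetrazole ring closure, each with a path that joins its two ends; all of them start from a 2-azidopyridine with a group at position 4. At ωB97M-V/def2-TZVP//B3LYP-D3(BJ)/def2-SVP in the gas phase, all energies are electronic; a barrier counts from the minimum at the reactant end of the path. The card's barriers have a median of 20.1 kcal/mol; eight of ten lie between 19.7 kcal/mol and 20.4 kcal/mol. As an estimate for a member left out, the median of the others has a mean absolute error of 0.2 kcal/mol; for 100% of the members it lies within two kcal/mol. For this reaction the estimate, the median of the other members, is 20.1 kcal/mol. The barrier from the calculation itself is 20.2 kcal/mol. That lies inside the span of the card's middle eight tenths. The estimate came out 0.1 kcal/mol too low, a miss about as large as the card's mean error of 0.2 kcal/mol. At the saddle point, for N7-N1 eight of ten of the card's reactions have 1.97 Å to 1.99 Å, the card estimates 1.98 Å, and the calculation gives 1.98 Å. As judged by how far its bonds have changed, the saddle point is early.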